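One bond has to be made in the step `CC(C)[C:9]#[N+:4][N-:6][C:5](C(F)(F)F)=[CH2:7]>>CC(C)[C:9]1=[N:4][N:6]=[C:5](C(F)(F)F)[CH2:7]1`: C9-C7 forms, and no bond is drawn as broken. The reactant is an open chain. C9 carries the isopropyl group and is triply bonded to N4, which bears the formal positive charge. N4 is joined to N6, which bears the formal negative charge, and N6 is joined to C5. C5 carries the trifluoromethyl group and is doubly bonded to C7, the methylene end of the chain. The chain C9, N4, N6, C5, C7 has C9 and C7 at its ends, so joining them closes a ring. The drawn product holds a five-membered ring of three carbon atoms and two nitrogen atoms, and no atom in it carries a formal charge. C7 carries two hydrogen atoms on both sides of the arrow, so the closure moves no hydrogen. The isopropyl group stays on C9 and the trifluoromethyl group on C5. In the drawing, C5-C7 drops to a single bond, N6-C5 rises to a double bond, and C9-N4 drops to a double bond. N6-N4 is drawn as a single bond on both sides. The step drawn here, read from left to right, is a 1,5-electrocyclisation of an N-vinyl nitrile imine.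

What the drawing leaves open is the energy of this closure and the place of its transition state on the path. For what comes next, energies are given in electronic energy at B3LYP-D3(BJ)/def2-SVP in the gas phase and a barrier is counted from the minimum at the reactant end of the path, unless something else is named. In the same way, bond orders are Wiberg bond orders in the IAO basis. Along the path the bonds change in one stage. Attention goes to the two chain ends, C9 and C7: at 2% of the stretch of the path in which the bonds change, the electronic energy at B3LYP-D3(BJ)/def2-SVP in the gas phase is 14.5 kcal/mol above the minimum at the reactant end of the path, with C9-C7 at 2.65 Å (bond order 0.14). Where does the transition state lie? The transition state comes at 31% of the stretch of the path in which the bonds change. How high does it stand? The climb comes out as a barrier that comes to 19.3 kcal/mol above the minimum at the reactant end of the path, in electronic energy at B3LYP-D3(BJ)/def2-SVP in the gas phase. Beside it stands a barrier that comes to 16.2 kcal/mol above the minimum at the reactant end of the path, in electronic energy at ωB97M-V/def2-TZVP//B3LYP-D3(BJ)/def2-SVP in the gas phase. How far has the forming bond C9-C7 come at that saddle point? At the transition state the forming bond stands at 27% of its change in bond order; under 40% counts as early and over 60% as late, so it is early; the per cent of the stretch measures something else, the place on the way. Where on the path is C9-C7 midway through its change? C9-C7 reaches half of its change at 48% of the stretch of the path in which the bonds change. Attention returns to C9 and C7: at 95% of the stretch of the path in which the bonds change, the electronic energy at B3LYP-D3(BJ)/def2-SVP in the gas phase is 19.3 kcal/mol below the minimum at the reactant end of the path, with C9-C7 at 1.69 Å (bond order 0.94). The point at 95% of that stretch is not the path's end: its energy stands 16.4 kcal/mol above the minimum at the product end of the path. The step has a reaction energy that comes to -35.7 kcal/mol between the minima at the two ends of the path, in electronic energy at B3LYP-D3(BJ)/def2-SVP in the gas phase. This step's reaction energy is better taken from ωB97M-V/def2-TZVP, which on the same geometries gives -46.2 kcal/mol.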